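`c1(C)nc2c(C#N)c[n:7][n:1]2[c:3](-[n:4]2[c:2](c(c[n:6]2)C#N)[NH2:10])[cH:5]1`
`[n:15]1[c:11]2[n:18](-[c:19]3[c:12](cc(C(C)C)c[cH:16]3)[Br:14])[n:17]nc2c(nc1C)N1CCCC1`

Look first at the moving part: a single bond that joins two rings, N4-C3 in `c1(C)nc2c(C#N)c[n:7][n:1]2[c:3](-[n:4]2[c:2](c(c[n:6]2)C#N)[NH2:10])[cH:5]1`, compound P, and N18-C19 in `[n:15]1[c:11]2[n:18](-[c:19]3[c:12](cc(C(C)C)c[cH:16]3)[Br:14])[n:17]nc2c(nc1C)N1CCCC1`, compound Q. The step, each time, is a turn around the bond that joins two aromatic rings, by way of the flat form. In both drawings the axis runs from a ring nitrogen to a ring carbon, and in both that nitrogen sits in a five-membered ring and that carbon in a six-membered ring. A neural network potential named OrbMol v2 produced the coordinates and energies. What differs at the axis? In compound P the carbon end belongs to a fused pair of rings, and the nitrogen end to a separate five-membered ring. In compound Q the order is reversed: the nitrogen end belongs to the fused pair, and the carbon end to a benzene ring. These molecules differ in more than the groups beside the axis. Away from the axis, compound P carries a methyl group and a nitrile on each five-membered ring, while compound Q carries a methyl group, a pyrrolidine ring and an isopropyl group.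

Take compound P first. What flanks its axis? Next to the axis of compound P, N1 belongs to a fused ring, C5 bears a hydrogen, C2 bears an amino group and N6 is bare. Which atoms meet as the rings pass through the plane? At the transition state C2 of compound P faces C5 and N6 faces N1. The twist about N4-C3 of compound P goes from about 40° in the form it leaves to 6° at the saddle point and to about 60° in the form it reaches. H5 sits on C5, and H10 sits on the amino nitrogen N10, which hangs on C2. Where C2 of compound P passes C5, the nearest approach is H10···H5 at 1.94 Å. Now follow that same H10 toward N7, the ring nitrogen bonded to N1. The distance H10···N7 of compound P is 2.0 Å in the form it leaves, 5.5 Å in the transition structure and 4.2 Å in the form it reaches. Does the amino group stay still meanwhile? A turn about C2-N10 of compound P comes with the motion. Now the energies. The measure is gas-phase electronic energy, from the starting form. The turn costs a barrier of 15.7 kcal/mol for compound P. Each barrier comes from one starting conformer only. Counted from the start, the final form of compound P is 6.3 kcal/mol higher.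

Turn to compound Q, whose fused pair has three nitrogens in a row in the five-membered ring and two in the six-membered ring. Which neighbours guard this second axis? Of the four atoms beside the axis of compound Q, C12 bears a bromine, C16 bears a hydrogen, C11 belongs to a fused ring and N17 is bare. Going through the plane brings C11 of compound Q past C16 and N17 past C12. The twist of one ring against the other of compound Q moves from about 70° through 0° in the transition state to about 70°. The torsion C11-N18-C19-C12 of compound Q is 180° in the transition state. Read the edges one at a time. H16 sits on C16, and N15 is the ring nitrogen bonded to C11. On the edge where C11 of compound Q faces C16, the closest contact at the transition state is N15···H16 at 2.12 Å. On the other edge, Br14 hangs on C12, and N17 is bonded to N18. Where N17 of compound Q passes C12, the nearest approach is N17···Br14 at 2.96 Å. What happens at the axis itself? N18-C19 of compound Q moves from 1.42 Å through 1.43 Å at the transition state to 1.42 Å. The angle N18-C19-C16 of compound Q reads 117° at the saddle, against 119° in the form it leaves and 119° in the form it reaches. The energy scale then gives a barrier of 6.4 kcal/mol for compound Q. End minus start of compound Q comes to 0.2 kcal/mol, and the two count as level. The potential aims to copy ωB97M-V with def2-TZVPD. You have now walked both pairs of rings through the plane. One transition state was found per molecule, and others may exist. Which barrier stands on top when you set the two side by side? Compound P has the higher barrier, 9.3 kcal/mol above that of compound Q.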